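Begin with what sits on the reacting atoms in `O1[C@@H]2[C@H]1[C@@H:6]1[O:2][C@H:8]21>>O1[C@@H]2[C@H]1[CH2:6][O+:2]=[C-:8]2`: C6 and C8 each carry one hydrogen, H8 on C8, O2 bridges the two carbons, and each of them also holds one unlabelled ring carbon. What is called its class here: steps of two public data sets, computed anew, whose bonds form, break and change in order between the same elements and in the same pattern as this one's.

What is the reactant? Read the labelled string around the ring and you find four carbons in a cyclobutane ring. Two epoxide rings are fused to it on opposite sides: one holds O2 with C6 and C8, the other holds an unlabelled oxygen with the two unlabelled carbons. Every ring carbon bears one hydrogen, and the molecule carries no formal charge. The unlabelled epoxide takes no part, as none of its bonds stands among those that change. Its two carbons are the neighbours of C6 and C8.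

Which bonds change? Watch H8. The C8-H8 bond breaks and the C6-H8 bond forms, so the hydrogen passes to the neighbouring carbon. In the same step the C8-C6 bond breaks. You will see that this bond belongs to both the four-membered ring and the epoxide with O2, so both of these rings open. The O2-C8 bond rises to a double bond.

And the product? What is new in it is a five-membered ring, made of O2, C6, C8 and the two unlabelled carbons, with the other epoxide still fused to it. C6 is now a methylene carbon with two hydrogens. C8 bears no hydrogen; it holds the double bond to O2 and a single bond to a ring carbon. As drawn, C8 carries a formal negative charge and O2 a formal positive charge.

Electronic energies in the gas phase, barriers from the minimum at the reactant end of the path; both levels on geometries from B3LYP-D3(BJ)/def2-SVP. -1.2 kcal/mol: by so much this step's barrier moves from M06-2X/def2-TZVP, 57.1 kcal/mol, to ωB97M-V/def2-TZVP, 55.9 kcal/mol. The class's own record, 223 steps computed alike: a median move of -0.8 kcal/mol, eight of ten from -2.2 kcal/mol to -0.2 kcal/mol: this step lies inside that span. Add the class's median to a barrier at M06-2X/def2-TZVP: in eight of ten or more of these steps the sum lay within 1.4 kcal/mol of the barrier at ωB97M-V/def2-TZVP; on a next step of the class allow for as much. For this step the sum is 56.3 kcal/mol and the barrier at ωB97M-V/def2-TZVP 55.9 kcal/mol: 0.4 kcal/mol apart, within the allowance; without the median added the miss is 1.2 kcal/mol; this step is itself among the 223 steps counted.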